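In `C[B:4](C)[O:2][CH:8]=[CH2:1].C[C@H](CC#N)[CH:3]=[O:6]>>C[C@H](CC#N)[C@H:3]([CH2:1][CH:8]=[O:2])[O:6][B:4](C)C`, two methyl groups sit on boron B4, and the aldehyde carbon C3 has as its neighbour a carbon bearing a methyl group and a methylene that carries the cyano group. As drawn, from left to right, this step is an aldol addition of a boron enolate to an aldehyde over a ring of six in which boron passes from the enolate's oxygen to the aldehyde's. In the enolate, O2 is bonded to B4 and to C8; C8 bears one hydrogen and is double-bonded to C1, an unsubstituted methylene end. In the aldehyde, C3 bears one hydrogen and is double-bonded to O6, and the neighbouring carbon is drawn as a stereocentre. The product side is one molecule. C1-C3 is a new bond, joining the methylene end to the former aldehyde carbon, and B4-O6 is the second new bond; O2-B4 is lost. C1-C8 drops to a single bond, C8-O2 rises to a double bond, and O6-C3 drops to a single bond. C8 is now an aldehyde carbon, and C1 is a methylene between C8 and C3. C3 bears hydrogen, O6, C1 and the neighbouring stereocentre, and it is drawn with a defined configuration, which gives the product two stereocentres. By reaction energy is meant the difference between the separate, relaxed molecules of the two sides; both levels are run on one set of geometries, from B3LYP-D3(BJ)/def2-SVP; all energies are electronic energies in the gas phase. This step's reaction energy reads -26.0 kcal/mol at M06-2X/def2-TZVP and -27.0 kcal/mol at ωB97M-V/def2-TZVP, a shift of -1.0 kcal/mol. In this class, with 70 steps counted, the median shift is -0.8 kcal/mol and eight of ten fall between -1.3 kcal/mol and -0.2 kcal/mol; this step, one of those counted, lies inside that span. Given a further step of the class, take 0.8 kcal/mol off the value at M06-2X/def2-TZVP, and the result estimates that step's reaction energy at ωB97M-V/def2-TZVP, give or take 0.6 kcal/mol, that span's farthest reach from its median; the margin is on the shift between the two levels alone, not on how accurate either level is; in this class the margin exceeds half of the median shift (0.6 kcal/mol against 0.8 kcal/mol): eight of ten counted steps shift the same way, by anything from -1.3 kcal/mol to -0.2 kcal/mol, so the rule gives the direction rather than the size. On this step: -26.0 kcal/mol less 0.8 kcal/mol gives -26.8 kcal/mol; at ωB97M-V/def2-TZVP the calculation gives -27.0 kcal/mol; the two values lie 0.2 kcal/mol apart, inside the margin; if the 0.8 kcal/mol is left out, the gap comes to 1.0 kcal/mol.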